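The question is how high the barrier of the step `c1ccc2c(nc([nH]2)-c2cc(nc3c2cccc3)-c2ccc(cc2)F)[n:6]1.C[CH2:2][Br:1]>>c12ccccc2nc(cc1-c1[nH]c2ccc[n+:6](c2n1)[CH2:2]C)-c1ccc(cc1)F.[Br-:1]` is, and which numbers can be quoted for that one saddle point. On the left, N6 is a ring nitrogen without hydrogen in the six-membered ring of a fused bicycle, and one of its two ring neighbours is a ring-fusion carbon. The five-membered ring of that bicycle holds the N-H group and bears the quinoline ring, which in turn carries a fluorophenyl ring. C2 is a methylene carbon with a methyl group and Br1 on it. N6-C2 forms and C2-Br1 breaks. In the products N6 has a formal positive charge and the bromide is a separate anion. In kind, the step is a substitution of halide by the ring nitrogen of a pyridine-type ring.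

How high is the saddle point? What happens to the number when the kind of energy changes, and when the zero of the count moves? For all that comes next, gas-phase electronic energy is meant, counted from the separated molecules, unless noted. Behind both energies and geometries stands a neural network potential, OrbMol v2.

For this step the calculation yields a barrier that comes to 27.3 kcal/mol in electronic energy above the separated molecules. The next kind of energy on hand is free energy. In the treatment after Grimme, each vibration's entropy lies between that of a harmonic oscillator and that of a free rotor, the softer the vibration the closer to the rotor, while zero-point energy and enthalpy stay harmonic. The same saddle point then has a barrier that comes to 40.7 kcal/mol in free energy (low modes treated after Grimme, 298 K, 1 atm) above the separated molecules. In free energy, the barrier counted from the separated molecules is 13.4 kcal/mol higher than in electronic energy. The barrier is that of a single initial conformer.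

From which zero is the count made? A second zero is on hand, and how far apart do the two lie? Counting from the complex of both partners instead of the isolated molecules adds 6.8 kcal/mol to the electronic barrier. On that second zero this step has a barrier that comes to 34.1 kcal/mol in electronic energy above the complex of the two partners. In free energy the same zero gives a barrier that comes to 34.9 kcal/mol in free energy above the complex of both partners. The potential was built to copy ωB97M-V in def2-TZVPD.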